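Start with the drawn reactant, `[H]/[N:9]=[N:4]/[O:8][CH2:6]O`. N9 carries one hydrogen and is double-bonded to N4. N4 is tied to O8, and O8 is tied to the methylene carbon C6, which also bears a hydroxyl group. In the product, `[H]/[N:9]=[N+:4](/[O-:8])[CH2:6]O`, the same hydroxymethyl group sits on N4, which now carries a formal positive charge, while O8 keeps only its link to N4 and carries the formal negative charge. With labels the step is `[H]/[N:9]=[N:4]/[O:8][CH2:6]O>>[H]/[N:9]=[N+:4](/[O-:8])[CH2:6]O`.

Read as a bond count, this is a shift of the carbon from oxygen to the neighbouring nitrogen. C6-N4 forms and C6-O8 breaks. The hydroxyl group on C6 and the hydrogen on N9 stay where they are drawn. At the saddle point C6, O8 and N4 make up a three-membered ring, and N9 stands outside that ring.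

The geometries, that is the saddle point and the minima on both sides, were optimised at B3LYP-D3(BJ)/def2-SVP, and every other level is a single point on them. How high is the barrier for moving the carbon across? What does each of the other levels give for it? What does the dispersion term do to it? How do the two ends of the path compare in energy?

A word on bookkeeping comes before any energy: barriers are counted from the minimum at the reactant end of the path; unless something else is named they are given in electronic energy, in the gas phase, at B3LYP-D3(BJ)/def2-SVP.

For the climb to the three-membered ring, on the geometries optimised at B3LYP-D3(BJ)/def2-SVP, the saddle point's and those of the minima on both sides, the barrier in electronic energy above the minimum at the reactant end of the path in the gas phase comes to 61.7 kcal/mol at B3LYP-D3(BJ)/def2-SVP, 62.3 kcal/mol at B3LYP/def2-SVP, 68.0 kcal/mol at M06-2X/def2-TZVP and 64.6 kcal/mol at ωB97M-V/def2-TZVP.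

The two ends of the path come next. The geometry's own level yields a reaction energy of 4.4 kcal/mol in electronic energy between the minima at the two ends of the path at B3LYP-D3(BJ)/def2-SVP in the gas phase. With the dispersion term left out, the calculation has a reaction energy of 5.3 kcal/mol in electronic energy between the minima at the two ends of the path at B3LYP/def2-SVP//B3LYP-D3(BJ)/def2-SVP in the gas phase. The next level in the list returns a reaction energy of 8.9 kcal/mol in electronic energy between the minima at the two ends of the path at M06-2X/def2-TZVP//B3LYP-D3(BJ)/def2-SVP in the gas phase. The remaining one comes out with a reaction energy of 8.9 kcal/mol in electronic energy between the minima at the two ends of the path at ωB97M-V/def2-TZVP//B3LYP-D3(BJ)/def2-SVP in the gas phase.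

Now the shifts in the barrier against the geometry's own level, in the same order. As for dispersion, at B3LYP-D3(BJ)/def2-SVP, in electronic energy, the D3(BJ) dispersion term moves the barrier, counted from the minimum at the reactant end of the path, by 0.6 kcal/mol, which counts as about the same. For the following level, set against B3LYP-D3(BJ)/def2-SVP, M06-2X/def2-TZVP//B3LYP-D3(BJ)/def2-SVP raises the barrier, counted from the minimum at the reactant end of the path, by 6.3 kcal/mol, both in electronic energy in the gas phase. For the remaining level, set against B3LYP-D3(BJ)/def2-SVP, ωB97M-V/def2-TZVP//B3LYP-D3(BJ)/def2-SVP raises the barrier, counted from the minimum at the reactant end of the path, by 2.9 kcal/mol, both in electronic energy in the gas phase.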